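The one bond to break in `N#C[C@@H:4]1[C:7](=O)[CH:2]=[C:9]1c1ccoc1>>N#C/[CH:4]=[C:9](\c1ccoc1)[CH:2]=[C:7]=O` is C7-C4. The step drawn here, read from left to right, is an electrocyclic ring opening of a cyclobutenone to a vinylketene. The reactant is a four-membered carbon ring made of C4, C7, C2 and C9. C7 is the ketone carbon and carries a doubly bonded oxygen. C2 bears one hydrogen and is doubly bonded to C9. C9 bears the furan ring, joined through a furan carbon that has no bond to the furan oxygen. C4 is the saturated ring carbon: it bears one hydrogen and the cyano group, it sits between C7 and C9, and it is the one stereocentre drawn in the reactant.

C7-C4 breaks, and the ring opens there. Three other bonds change order. C7-C2 rises to a double bond. C9-C4 rises to a double bond. C2-C9 drops to a single bond. No link appears between atoms that were apart in the reactant, no atom is gained or lost, and the hydrogens stay on C2 and C4. The cyano group and the furan ring keep all their bonds and stay on C4 and C9.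

The product is an open chain with two new features: a ketene end, where C7 bears its oxygen and C2 through two double bonds, and an alkene between C4 and C9, drawn with the cyano group and the furan ring cis to each other. In place of the stereocentre at C4, the product has that fixed alkene geometry.

On geometries from B3LYP-D3(BJ)/def2-SVP throughout: electronic energies in the gas phase, with barriers from the minimum at the reactant end of the path. From B3LYP/def2-SVP to B3LYP-D3(BJ)/def2-SVP this step's barrier goes from 17.9 kcal/mol to 17.2 kcal/mol: by -0.7 kcal/mol. For that change the class's median is -0.6 kcal/mol over 91 steps computed alike; eight of ten lie between -1.0 kcal/mol and -0.3 kcal/mol; this step lies inside that span. A next step of this class computed alike: its barrier at B3LYP/def2-SVP plus the class's median, give or take 0.4 kcal/mol, is what to expect at B3LYP-D3(BJ)/def2-SVP: it held in eight of ten or more of these steps. For this step too the sum came within the allowance: 17.3 kcal/mol, 0.1 kcal/mol from its barrier at B3LYP-D3(BJ)/def2-SVP.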